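Drawn as `CC(C)/[N:7]=[C:4](\C)[CH:9]=[C:5](C)[CH3:6]>>CC(C)[NH:7]/[C:4](C)=[CH:9]\[C:5](C)=[CH2:6]`, the reactant carries an isopropyl group on N7 and a methyl group on C4. As drawn, from left to right, this step is a [1,5] sigmatropic shift of hydrogen from a methyl group, cis to the imine carbon and facing the lone pair of nitrogen, to the nitrogen of a 1-azadiene, giving a dienamine. The reactant `C[C:5]([CH3:6])=[CH:9]/[C:4](C)=[N:7]/C(C)C` holds the reacting atoms in one open chain, N7, C4, C9, C5 and C6, with a double bond between N7 and C4, a single bond between C4 and C9, a double bond between C9 and C5, and a single bond between C5 and C6. C9 bears one hydrogen. C5 bears a second methyl group beside C6, and C6 is itself a methyl carbon with three hydrogens, one of them H6. N7 bears no hydrogen in this structure, only its isopropyl group and the double bond to C4. Reactant and product are isomers, with one molecule on each side. One bond to hydrogen breaks and one forms: H6-C6 breaks and H6-N7 forms. Along the chain, C4-N7 drops to a single bond, C9-C4 rises to a double bond, C5-C9 drops to a single bond and C6-C5 rises to a double bond. In the dienamine `[CH2:6]=[C:5](C)/[CH:9]=[C:4](/C)[NH:7]C(C)C`, N7 now bears the former H6 beside the isopropyl group and C4, and C6 is a methylene end with two hydrogens. The class here is one where one molecule passes through the saddle point; the barriers stand above the reactant at its lowest located minimum, and B3LYP-D3(BJ)/def2-SVP supplied energies, geometries and harmonic frequencies, for an ideal gas at 298.15 K and 1 atm. A free energy of activation holds more than the electronic barrier: the changes in zero-point energy and thermal enthalpy, and the entropy change times minus the temperature. -1.3 kcal/mol: that is the correction of this step, whose barrier is 23.7 kcal/mol in electronic energy and 22.4 kcal/mol in free energy. Over 193 counted steps of the class: a median correction of -1.8 kcal/mol, -2.2 kcal/mol to -1.2 kcal/mol for four in five; this step's correction lies inside that range. The class's lesson for a further step: electronic barrier less 1.8 kcal/mol for the barrier in free energy; a margin of 0.6 kcal/mol covered at least four in five counted steps. 23.7 kcal/mol less 1.8 kcal/mol leaves 21.9 kcal/mol; computed: 22.4 kcal/mol; the gap, 0.5 kcal/mol, lies inside the margin.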